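What can we say about this barrier before anything is computed for this molecule? Let us start from the drawing and see what it offers.

The reactant is `N[c:5]1[cH:9][c:3](O)[nH][c:1]1O`. It is a five-membered ring of four carbons and one nitrogen. The ring nitrogen carries a hydrogen and sits between C1 and C3. C1 and C3 carry one hydroxyl group apiece, C5 carries the amino group, and C9 carries the ring's one hydrogen on carbon. Going round the carbon side we pass from C1 to C5, from C5 to C9, and from C9 to C3.

The product is `N[C:5]1=[CH:9][C:3]2(O)N[C:1]12O`. Here C1-C3 forms as a new bond across the ring. C1 and C3 are both joined to the nitrogen already, so a three-membered ring of C1, C3 and nitrogen closes, and on the other side a four-membered ring of C1, C5, C9 and C3 is left. The two rings are fused along the new bond. In the product drawing the one remaining double bond stands between C5 and C9. Only one bond forms and nothing is cut.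

Now, to which group of reactions does this step belong, and what makes that group one?

What makes these reactions one class: C1-C3 forms, and C1-C5 and C5-C9 and C3-C9 change their bond order; one reactant molecule; the RGD1 data set, computed anew at B3LYP-D3(BJ)/def2-SVP. Nothing else is shared by rule. The numbers of the class are counted over the 37 reactions of this class from the RGD1 data set that we have computed anew, each with a path of our own that joins its two ends.

Before we write an energy on the board, the convention: what follows is electronic energy at ωB97M-V/def2-TZVP on geometries from B3LYP-D3(BJ)/def2-SVP in the gas phase wherever nothing else is named, with each barrier counted from the minimum at the reactant end of the path.

With that settled, we take as our anchor a median barrier of the class of 84.2 kcal/mol in electronic energy above the minimum at the reactant end of the path. Toward the bottom of the spread we find a 10th-percentile barrier of the class of 80.1 kcal/mol. For the other end of the path we note a median reaction energy of the class of 66.3 kcal/mol in electronic energy.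

How does that translate to our molecule? Here the class card's estimate of 84.4 kcal/mol for the barrier in electronic energy above the minimum at the reactant end of the path at ωB97M-V/def2-TZVP//B3LYP-D3(BJ)/def2-SVP in the gas phase, made without this reaction, came out 1.9 kcal/mol too high. How good is such an estimate across the group? The count over its members returns a mean absolute error of 6.6 kcal/mol for the card's own estimate of the barrier in electronic energy (the median of the other members), each member left out in turn.

Now we turn to the molecule's own energies. For the closure of this ring the calculation finds an 82.5 kcal/mol barrier in electronic energy above the minimum at the reactant end of the path at ωB97M-V/def2-TZVP//B3LYP-D3(BJ)/def2-SVP in the gas phase. The bicyclic product comes with a reaction energy of 63.7 kcal/mol in electronic energy between the minima at the two ends of the path at ωB97M-V/def2-TZVP//B3LYP-D3(BJ)/def2-SVP in the gas phase. As for where the saddle point lies along the path, this is a central transition state.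

The lengths remain. How close have C1 and C3 come when the top is reached? Across the group we have a median C1-C3 length of 1.88 Å at the transition states of the class, framed by a 10th-percentile C1-C3 length of 1.85 Å and a 90th-percentile C1-C3 length of 1.94 Å. For our case, the class card's estimate of 1.88 Å for C1-C3 at the transition state, made without this reaction, came out exactly right. The optimised saddle point of our molecule has a C1-C3 distance of 1.88 Å at the transition state.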